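`C[CH3:9].C[C:3](N)(N)[CH:5]=O`

C3-H9 forms, C5-C9 forms, C9-H9 breaks and C3-C5 breaks in the reaction as drawn: `C[CH3:9].C[C:3](N)(N)[CH:5]=O>>C[CH:3](N)N.C[CH2:9][CH:5]=O`. A carbon-carbon bond forms, a carbon-hydrogen bond forms, a carbon-carbon bond breaks and a carbon-hydrogen bond breaks: this step and the other members of its class, steps that start from two molecules, taken from a public data set and computed anew, share this pattern of bonds. The sorting looks at the changing bonds and at which of them share an atom, at nothing beyond in the molecules; the members hold up to 10 non-hydrogen atoms. What are you looking at? On the left stands `C[CH3:9]`, ethane, and C9 is one of its two methyl carbons, bearing H9, two further hydrogens and the other carbon. Its partner `C[C:3](N)(N)[CH:5]=O` is an aldehyde. C5 is the carbonyl carbon, with its oxygen and a hydrogen, and it is bonded to C3. And what sits on C3? It carries two amino groups and a methyl group, and C5 is its fourth neighbour, so you find no hydrogen on C3 as drawn. What is new on the right? C3 in `C[CH:3](N)N` now bears H9 in the place of C5, and `C[CH2:9][CH:5]=O` is propanal, with its carbonyl carbon C5 now bonded to C9. And the transition state? Its reacting atoms C3, H9, C9 and C5 make up a ring of four atoms. On geometries from B3LYP-D3(BJ)/def2-SVP throughout: electronic energies in the gas phase, with barriers from the separated molecules. Between B3LYP/def2-SVP and B3LYP-D3(BJ)/def2-SVP this step's barrier moves by -5.4 kcal/mol: from 80.0 kcal/mol to 74.6 kcal/mol. Its class, 86 steps computed alike, has a median of -5.7 kcal/mol for that change, with eight of ten from -6.9 kcal/mol to -4.4 kcal/mol: this step lies inside that span. With the median of the class added, the barrier at B3LYP/def2-SVP met the one at B3LYP-D3(BJ)/def2-SVP within 1.3 kcal/mol in eight of ten or more of the counted steps; the same sum and allowance serve for a next step computed alike. Taken as it is, this step's barrier at B3LYP/def2-SVP misses the one at B3LYP-D3(BJ)/def2-SVP by 5.4 kcal/mol; once the median is added the distance is 0.3 kcal/mol (the sum: 74.3 kcal/mol): within the allowance. This step is one of the 86 steps counted.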